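`CC[n:3]1[n:8][c:9](-c2cccc(F)c2)[o:1][c:6]1=O`

The bonds that have to break are C9-O1 and N3-C6, and the whole reaction goes on the board: `CC[n:3]1[n:8][c:9](-c2cccc(F)c2)[o:1][c:6]1=O>>CC[N-:3][N+:8]#[C:9]c1cccc(F)c1.O=[C:6]=[O:1]`. The step drawn here, read from left to right, is a loss of carbon dioxide from a 1,3,4-oxadiazol-2(3H)-one to a nitrile imine.

Let us walk round the reactant, `CC[n:3]1[n:8][c:9](-c2cccc(F)c2)[o:1][c:6]1=O`, atom by atom. The ring has five atoms: N3, N8, C9, O1 and C6. N3 carries the ethyl group, C9 carries the fluorophenyl group, and C6 carries the carbonyl oxygen. C6 sits between N3 and O1, and N8 sits between N3 and C9. C9-O1 and N3-C6 are both ring bonds, and O1 and C6 are bonded to each other. Break both, and O1, C6 and the carbonyl oxygen leave as one molecule, carbon dioxide, `O=[C:6]=[O:1]`. What stays is the open chain `CC[N-:3][N+:8]#[C:9]c1cccc(F)c1`: the ethyl group on N3, then N8, then C9 with the fluorophenyl group. N3 bears a negative formal charge, N8 a positive one, and C9-N8 is drawn as a triple bond. In the carbon dioxide, C6-O1 is drawn as a double bond. Nothing forms between atoms that stand apart in the reactant.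

What stays open is how the two bonds share out the path, and where along it the saddle point lies. We need two conventions on the board. Bond orders are Wiberg bond orders in the IAO basis and charges are IAO charges. Unless something else is named, an energy here is an electronic energy at B3LYP-D3(BJ)/def2-SVP in the gas phase, and a barrier is counted from the minimum at the reactant end of the path.

Our eyes go to C9-O1 and N3-C6, the two bonds on the board. In the calculation, 1% into the stretch of the path in which the bonds change, the electronic energy at B3LYP-D3(BJ)/def2-SVP in the gas phase stands at 14.8 kcal/mol above the minimum at the reactant end of the path; C9-O1 is 1.50 Å long (bond order 0.96), N3-C6 is 1.38 Å long (1.11).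

Do C9-O1 and N3-C6 break together, or one after the other? Along the path C9-O1 changes before N3-C6. C9-O1 reaches half of its change at 28% of the stretch of the path in which the bonds change, and N3-C6 reaches half of its change at 57% of that stretch. The path runs in one stage.

Where does the transition state lie? The transition state comes at 54% of the stretch of the path in which the bonds change. The saddle point comes with a barrier of 55.2 kcal/mol in electronic energy above the minimum at the reactant end of the path at B3LYP-D3(BJ)/def2-SVP in the gas phase. Beside it stands a barrier of 61.4 kcal/mol in electronic energy above the minimum at the reactant end of the path at ωB97M-V/def2-TZVP//B3LYP-D3(BJ)/def2-SVP in the gas phase. At that saddle point, C9-O1 is further along than N3-C6 at the transition state.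

How far have C9-O1 and N3-C6 come by then? The two breaking bonds have made 68% of their change in bond order at the transition state, on average: by that measure (under 40% early, over 60% late) it is late; where it lies on the way, in per cent of the stretch, is another measure.

We turn to C9-O1 and N3-C6 once more, on the far side of the saddle point. 75% into the stretch of the path in which the bonds change, the electronic energy at B3LYP-D3(BJ)/def2-SVP in the gas phase stands at 53.2 kcal/mol above the minimum at the reactant end of the path; C9-O1 is 2.73 Å long (bond order 0.03), N3-C6 is 1.90 Å long (0.37).

At 75% of that stretch the path is not yet at its end: the energy there lies 10.4 kcal/mol above the minimum at the product end of the path. The step has a reaction energy in electronic energy between the minima at the two ends of the path at B3LYP-D3(BJ)/def2-SVP in the gas phase that comes to 42.8 kcal/mol.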